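`N#C[C:9]([O:1][C:6](N)=O)=[CH2:8]`

What happens in this step, and how far does its barrier depend on the kind of calculation behind it?

Start with the drawing, where a cyano group sits on C9, and an amino group and a carbonyl oxygen sit on C6: `N#C[C:9]([O:1][C:6](N)=O)=[CH2:8]>>N#C[C:9](=[O:1])[CH2:8][C:6](N)=O`. A class here gathers steps in which the same bonds change; in this step a carbon-carbon bond forms, a carbon-oxygen bond breaks, a carbon-oxygen single bond becomes a double bond and a carbon-carbon double bond becomes a single bond; its fellow members are steps that start from one molecule, from a public data set, recomputed here. In the steps of one class the same bonds change and the same ones share an atom; the members have at most 10 non-hydrogen atoms.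

The reactant is one open-chain molecule. C9 carries the cyano group, is doubly bonded to the methylene end C8 and is singly bonded to O1. O1 is the bridging oxygen between C9 and C6, and C6 is the carbonyl carbon of the amide unit. C8 bears two hydrogens and is joined to C9 alone among the heavy atoms, with C6 reachable from it only through C9 and O1. In the step, C8-C6 forms and C6-O1 breaks, which passes the amide unit from oxygen to carbon. C9-O1 rises to a double bond, and C8-C9 drops to a single bond. At the saddle point, C8, C9, O1 and C6 form a ring of four atoms. The product is new in two places: C9 is now a ketone carbon bearing the cyano group, and C8 is a methylene joined to both C9 and C6.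

The geometries come from B3LYP-D3(BJ)/def2-SVP; the barriers, electronic energies in the gas phase, count from the minimum at the reactant end of the path. This step's barrier is 59.2 kcal/mol at B3LYP-D3(BJ)/def2-SVP and 61.6 kcal/mol at ωB97M-V/def2-TZVP: it moves by +2.4 kcal/mol. Eight of ten of the 82 steps of its class computed alike show a move between -0.2 kcal/mol and +2.8 kcal/mol, with a median of +1.4 kcal/mol: this step lies inside that span. The allowance, 1.6 kcal/mol, is larger than the class's median move, +1.4 kcal/mol: on a next step of this class computed alike expect the barrier at ωB97M-V/def2-TZVP within 1.6 kcal/mol of the barrier at B3LYP-D3(BJ)/def2-SVP with the median added, as in eight of ten or more of these steps; on a single step the median may bring the sum nearer or take it further off. Taken as it is, this step's barrier at B3LYP-D3(BJ)/def2-SVP misses the one at ωB97M-V/def2-TZVP by 2.4 kcal/mol; once the median is added the distance is 1.0 kcal/mol (the sum: 60.6 kcal/mol): within the allowance. This step belongs to the 82 steps counted.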